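`CC(C)(C)/[CH:1]=[CH:5]/[CH2:6][N:2]=[N+:8]=[N-:7]>>CC(C)(C)[C@@H:1]([CH:5]=[CH2:6])[N:7]=[N+:8]=[N-:2]`

`N#Cc1ccc(/[CH:1]=[CH:5]/[CH2:6][N:2]=[N+:8]=[N-:7])cc1>>N#Cc1ccc([C@H:1]([CH:5]=[CH2:6])[N:7]=[N+:8]=[N-:2])cc1`

As drawn, from left to right, either reaction is a [3,3]-sigmatropic shift of an allylic azide (Winstein rearrangement).

One change separates the two structures: the group on C1 is a tert-butyl group in the tert-butyl member and a 4-cyanophenyl group in the 4-cyanophenyl member. The rest of the reacting skeleton is shared. Each molecule is an allylic azide, built on the three-carbon chain C1, C5, C6. C1 and C5 carry the double bond, and C6 is a methylene carbon holding the azide through N2. The azide runs N2, N8, N7, with N7 as its free end. Both reactions make and break the same bonds: N7-C1 forms and N2-C6 breaks. In the same step, C6-C5 rises to a double bond and C5-C1 drops to a single bond. The varied group sits directly on C1, the atom that gains the bond to N7. In the 4-cyanophenyl member, the ring is attached to C1 and the cyano group stands at the ring position opposite that attachment. Each product is again an allylic azide. C1 now carries its group, a hydrogen, the azide through N7, and a vinyl group made of C5 and C6, with C6 as the methylene end. N2 is the free end of the azide in the products.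

The barriers are given in electronic energy, all of them at B3LYP-D3(BJ)/def2-SVP; a gap is called only where it is larger than 1.0 kcal/mol; the energies in both media rest on the geometries optimised in the gas phase; both members' barriers are counted from the reactant at its lowest located minimum.

The tert-butyl member's barrier stands at 23.5 kcal/mol and the 4-cyanophenyl member's at 25.9 kcal/mol in the gas phase: the two lie 2.4 kcal/mol apart, and the tert-butyl member has the lower barrier.

For the tert-butyl member the barrier in a conductor-like polarizable continuum model of acetonitrile is 22.0 kcal/mol, for the 4-cyanophenyl member it is 24.2 kcal/mol: the two lie 2.2 kcal/mol apart, and the tert-butyl member has the lower barrier.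

From the gas phase to the conductor-like model of acetonitrile the tert-butyl member's barrier moves by -1.5 kcal/mol and the 4-cyanophenyl member's by -1.7 kcal/mol; the gap between the two, counted as the 4-cyanophenyl member's barrier less the tert-butyl member's, changes from +2.4 kcal/mol to +2.2 kcal/mol, by 0.2 kcal/mol.

Over 106 counted pairs, made of 82 reactions of this class, a gap moves by 1.3 kcal/mol in the median where a barrier moves by 1.6 kcal/mol (sizes alone), and by 1.9 kcal/mol or less in eight pairs of ten; the order that is called in the gas phase, in 92 pairs, stands in the conductor-like model of acetonitrile in 88, is turned round in none and is too close to call in 4; this pair is among those counted.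

For a further pair of this class, the gap in the gas phase stands for the gap in the conductor-like model of acetonitrile, give or take 1.9 kcal/mol in eight cases of ten; against a gap's 1.3 kcal/mol, a barrier's own median move is 1.6 kcal/mol: more, but not twice as much; none of these numbers says how accurate the continuum model is.

The gap of this pair moves by 0.2 kcal/mol, which lies within the 1.9 kcal/mol that covers eight cases of ten; the tert-butyl member has the lower barrier in the gas phase and in the conductor-like model of acetonitrile alike: the order holds.

How often such an estimate holds was counted on some computed cases of the class; for further cases it may hold less often.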